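`FC(F)(F)c1cccc([S@H+:4][SiH2-:5])c1>>FC(F)(F)c1cccc([S:4][SiH3:5])c1`

`CC(C)(C)c1cccc([S@H+:4][SiH2-:5])c1>>CC(C)(C)c1cccc([S:4][SiH3:5])c1`

As drawn, from left to right, either reaction is a shift of a hydrogen from sulfur to silicon in the Lewis adduct of a silylene with a single thiol molecule, the second half of the insertion into the S-H bond, computed in the gas phase.

Both reactions share one reacting core: a benzene ring carries a sulfur atom, S4, and S4 bears the hydrogen H4 and the silicon atom Si5. As drawn, S4 has a formal positive charge, and Si5, which holds two hydrogens of its own, has a formal negative charge. In the trifluoromethyl member and in the tert-butyl member alike, the Si5-H4 bond forms and the S4-H4 bond breaks, in the same step. S4 and Si5 stay joined, and the bond from S4 to the ring stays in place. The members differ in one group on the ring: the trifluoromethyl member has a trifluoromethyl group where the tert-butyl member has a tert-butyl group. This group stands meta to the ring carbon that holds S4, with one ring carbon between the two positions. It sits neither on a reacting atom nor next to one, but further off. The products are neutral aryl silyl sulfides, in which S4 links the substituted ring to a silicon atom bearing three hydrogens, and neither S4 nor Si5 carries a formal charge.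

All barriers here come from one level, B3LYP-D3(BJ)/def2-SVP, in the gas phase; the geometries come from B3LYP-D3(BJ)/def2-SVP for both kinds of energy, the harmonic frequencies from the same level; at 1.0 kcal/mol or less a gap counts as too close to call; a barrier means, for both members, the height above the reactant at its lowest located minimum; zero-point-corrected means that the zero-point energy of the harmonic vibrations is added to the electronic energy.

The barriers in electronic energy are 11.6 kcal/mol for the trifluoromethyl member and 12.9 kcal/mol for the tert-butyl member: the two lie 1.3 kcal/mol apart, and the trifluoromethyl member has the lower barrier.

The trifluoromethyl member comes to a barrier of 9.4 kcal/mol in the zero-point-corrected energy, the tert-butyl member to one of 10.7 kcal/mol: the trifluoromethyl member has the lower barrier, by 1.3 kcal/mol.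

The trifluoromethyl member's barrier moves by -2.2 kcal/mol from electronic energy to the zero-point-corrected energy, the tert-butyl member's by -2.2 kcal/mol: taken as the tert-butyl member's barrier less the trifluoromethyl member's, the gap is +1.3 kcal/mol before the change and after, the same to the tenth.

With 123 pairs of 117 reactions of this class counted, a single barrier moves by a median of 2.3 kcal/mol, the gap of a pair by a median of 0.1 kcal/mol, signs left aside; eight of ten gaps stay within 0.2 kcal/mol; 50 of the pairs have a gap that is called in electronic energy: in the zero-point-corrected energy the order is kept in 49 of these, turned round in none and too close to call in 1; this pair is one of those counted.

For a further pair of this class, take the gap in electronic energy as the estimate of the gap in the zero-point-corrected energy, usually to within 0.2 kcal/mol; against a gap's 0.1 kcal/mol, a barrier's own median move is 2.3 kcal/mol: twice as much or more; these numbers are on the change of the kind of energy alone, not on how true the harmonic treatment is.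

For this pair the gap's move is 0.0 kcal/mol: within the 0.2 kcal/mol that covers eight cases of ten; the pair's order holds: the trifluoromethyl member has the lower barrier in electronic energy and in the zero-point-corrected energy.

How often such an estimate holds was counted on some computed cases of the class; for further cases it may hold less often.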